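In `C[N+:9](=[CH2:8])[N-:5]C(=O)C(F)(F)F`, N9 carries a methyl group and is double-bonded to the methylene end C8, while N5 carries the trifluoroacetyl group. In `CO/[CH:3]=[CH:2]/C`, C3 carries a methoxy group and C2 a methyl group. The whole step reads `C[N+:9](=[CH2:8])[N-:5]C(=O)C(F)(F)F.CO/[CH:3]=[CH:2]/C>>CO[C@H:3]1[CH2:8][N:9](C)[N:5](C(=O)C(F)(F)F)[C@@H:2]1C`.

The step drawn here, read from left to right, is a 1,3-dipolar cycloaddition of an azomethine imine to an alkene.

C8-C3 forms and N5-C2 forms; C8-N9 drops to a single bond and C3-C2 drops to a single bond. The drawn product has a five-membered ring with two adjacent nitrogen atoms.

How high is the climb from these structures to the saddle point, which has the endo shape with the methyl group on C2 as its reference group? From which starting point is that height counted, and how far does the number move with the starting point, with the level of theory and with the medium?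

What follows is electronic energy at ωB97M-V/def2-TZVP on geometries from B3LYP-D3(BJ)/def2-SVP in the gas phase, with each barrier counted from the separated molecules, wherever nothing else is named. On that footing, the step has a barrier of 17.3 kcal/mol above the separated molecules, in electronic energy at ωB97M-V/def2-TZVP//B3LYP-D3(BJ)/def2-SVP in the gas phase.

The separated molecules are one possible zero. The complex of the two partners, the minimum at the reactant end of the path, is another, and from there the step has a barrier of 20.4 kcal/mol above the complex of the two partners, in electronic energy at ωB97M-V/def2-TZVP//B3LYP-D3(BJ)/def2-SVP in the gas phase. How far apart do the two zeros lie at the level of the geometries themselves? Counted from the complex of the two partners the barrier in electronic energy at B3LYP-D3(BJ)/def2-SVP in the gas phase is 6.5 kcal/mol higher than counted from the separated molecules. One caution: in a basis of this size each partner borrows the other's basis functions once the two are close, which lowers the complex and the transition state by a few kcal/mol against the separated molecules (basis-set superposition).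

The next question concerns the level of theory, with every structure left in place. What do the other levels make of the same saddle point? With the saddle point and the minima on both sides kept as optimised at B3LYP-D3(BJ)/def2-SVP, the barrier in electronic energy above the separated molecules in the gas phase comes to 9.9 kcal/mol at B3LYP-D3(BJ)/def2-SVP, 9.5 kcal/mol at B3LYP-D3(BJ)/6-31G(d), 15.3 kcal/mol at M06-2X/6-311+G(d,p), 12.8 kcal/mol at ωB97X-D/def2-SVP and 17.3 kcal/mol at ωB97M-V/def2-TZVP. Each of these can then be set beside the level that produced the geometries. Staying with the same functional, set against B3LYP-D3(BJ)/def2-SVP, B3LYP-D3(BJ)/6-31G(d)//B3LYP-D3(BJ)/def2-SVP moves the barrier, counted from the separated molecules, by 0.4 kcal/mol: the two values count as about the same; both barriers are in electronic energy in the gas phase. Among the other functionals, set against B3LYP-D3(BJ)/def2-SVP, M06-2X/6-311+G(d,p)//B3LYP-D3(BJ)/def2-SVP raises the barrier, counted from the separated molecules, by 5.4 kcal/mol; both barriers are in electronic energy in the gas phase. Next comes the remaining one: set against B3LYP-D3(BJ)/def2-SVP, ωB97X-D/def2-SVP//B3LYP-D3(BJ)/def2-SVP raises the barrier, counted from the separated molecules, by 2.9 kcal/mol; both barriers are in electronic energy in the gas phase.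

The last question concerns the medium around the two partners, where two solvents each appear under two continuum models. For the first solvent, the barrier, counted from the separated molecules, rises by 2.0 kcal/mol on the way from the gas phase into a conductor-like polarizable continuum model of toluene, at B3LYP-D3(BJ)/def2-SVP, in electronic energy, and the barrier, counted from the separated molecules, rises by 1.6 kcal/mol on the way from the gas phase into the SMD (solvation model based on density) continuum model of toluene, at B3LYP-D3(BJ)/def2-SVP, in electronic energy. For the second, the barrier, counted from the separated molecules, rises by 3.6 kcal/mol on the way from the gas phase into a conductor-like polarizable continuum model of acetonitrile, at B3LYP-D3(BJ)/def2-SVP, in electronic energy, and the barrier, counted from the separated molecules, rises by 3.2 kcal/mol on the way from the gas phase into the SMD (solvation model based on density) continuum model of acetonitrile, at B3LYP-D3(BJ)/def2-SVP, in electronic energy.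

Where does the step lead? The step shows a reaction energy that comes to -37.3 kcal/mol between the minima at the two ends of the path, in electronic energy at ωB97M-V/def2-TZVP//B3LYP-D3(BJ)/def2-SVP in the gas phase. It also shows a reaction energy that comes to -33.2 kcal/mol between the minima at the two ends of the path, in electronic energy at B3LYP-D3(BJ)/def2-SVP in the gas phase.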